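Bonds to make and break, reading `CN(C)C(=O)[C@H:5]1[CH:4]=[CH:2][CH:7]=[CH:8]1>>CN(C)C(=O)[C:5]1=[CH:4][CH:2]=[CH:7][CH2:8]1`: H5-C8 forms and H5-C5 breaks. One new bond, one lost, and H5 is the atom that changes partner.

Start with the reactant, `CN(C)C(=O)[C@H:5]1[CH:4]=[CH:2][CH:7]=[CH:8]1`. It has a five-membered carbon ring: C5, C4, C2, C7, C8 in that order around, with C8 joined back to C5. C5 is the one saturated ring carbon. It carries H5 and the dimethylamide group, attached through the carbonyl carbon. The ring double bonds stand between C4 and C2 and between C7 and C8, and a single bond, C2-C7, links them. C4 and C8 are the two ring neighbours of C5, so H5 sits on a carbon with a double-bond carbon on either side. The drawn product takes it to C8 and leaves C4 with its own one hydrogen.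

Now the product, `CN(C)C(=O)[C:5]1=[CH:4][CH:2]=[CH:7][CH2:8]1`. C8 is the saturated ring carbon here, a methylene end carrying its original hydrogen and the former H5. C5 keeps the dimethylamide group and has no hydrogen left. Count the bonds around the ring: C5-C4 rises to a double bond and C7-C8 drops to a single bond. Between them, C2-C7 rises to a double bond and C4-C2 drops to a single bond. The result is again two ring double bonds joined by one single bond, this time C4-C2. The ring stays five-membered and the atoms stay the same, so reactant and product are isomers. All six bond changes belong to the same step.

How high is the saddle point of that step?

Energies are electronic, at B3LYP-D3(BJ)/def2-SVP; the barrier is counted from the minimum at the reactant end of the path; each number in a solvent rests on single points at the gas-phase geometries and is set against the gas phase; 0.5 kcal/mol or less counts as about the same.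

For H5 to pass from C5 to C8, the calculation gives a barrier of 23.3 kcal/mol in the gas phase.

In acetonitrile the conductor-like model lowers the barrier by 0.2 kcal/mol and SMD lowers it by 0.8 kcal/mol: the first counts as about the same as in the gas phase.

In toluene the conductor-like model lowers the barrier by 0.2 kcal/mol and SMD lowers it by 0.5 kcal/mol: both count as about the same as in the gas phase.

Acetonitrile and toluene leave the barrier about where the other does, 0.0 kcal/mol apart, both in the conductor-like model.

The charges are IAO charges.

The named atoms are the five ring carbons C5, C4, C2, C7 and C8 and the hydrogen H5, and at them H5-C8 forms, H5-C5 breaks, C5-C4 and C2-C7 rise to double bonds, and C4-C2 and C7-C8 drop to single bonds.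

At the transition state the named atoms bear 0.19 e more charge, signs aside, than at the reactant end of the path.

Of every 100 steps computed alike whose named atoms bear over 0.10 e more charge, signs aside, at the transition state, acetonitrile in the conductor-like model lowers the barrier in 71, leaves it about the same in 20 and raises it in 9: this step is one of the 20 with about the same barrier; in SMD acetonitrile lowers this step's barrier.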